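Let us put the step on the board: `C1C[N+:8]([O-:4])=[CH:3]C1.C[C:2](C)=[CH:6]C(F)F>>C[C:2]1(C)[C@@H:3]2CCC[N:8]2[O:4][C@@H:6]1C(F)F`. Two bonds have to be made, C3-C2 and O4-C6. C3-N8 drops to a single bond, and C2-C6 drops to a single bond. The step drawn here, read from left to right, is a 1,3-dipolar cycloaddition of a nitrone to an alkene.

Look at the atoms. In the ring on the left, C3 carries one hydrogen and is double-bonded to N8. N8 bears the positive charge, and O4, attached to it, bears the negative charge. In the partner, C2 carries two methyl groups, while C6 carries one hydrogen and the difluoromethyl group. So C3 has to meet C2, and O4 has to meet C6.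

We have one saddle point for this, with the minima on both sides, optimised at B3LYP-D3(BJ)/def2-SVP in the gas phase. There the reacting atoms form a ring of five atoms, and the shape is endo, with difluoromethyl as the reference group. How high is the barrier at this level? What do other levels give for the same step? And how far does each of them stand from the starting number?

Unless the sentence names something else, read every energy as electronic energy at B3LYP-D3(BJ)/def2-SVP in the gas phase and every barrier as measured from the separated molecules. Our starting number is a 7.9 kcal/mol barrier at B3LYP-D3(BJ)/def2-SVP in the gas phase, in electronic energy, above the separated molecules. Every other level is a single-point calculation on the optimised structures. Next on the board we write an 18.3 kcal/mol barrier at B3LYP/def2-SVP//B3LYP-D3(BJ)/def2-SVP in the gas phase, in electronic energy, above the separated molecules. Beneath it comes a 15.3 kcal/mol barrier at B3LYP-D3(BJ)/def2-TZVP//B3LYP-D3(BJ)/def2-SVP in the gas phase, in electronic energy, above the separated molecules. The next line carries a 12.8 kcal/mol barrier at M06-2X/6-311+G(d,p)//B3LYP-D3(BJ)/def2-SVP in the gas phase, in electronic energy, above the separated molecules. We close the column with a 16.8 kcal/mol barrier at ωB97X-D/def2-TZVP//B3LYP-D3(BJ)/def2-SVP in the gas phase, in electronic energy, above the separated molecules.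

Now a second column, for the product side of the step. At the top we put a -26.5 kcal/mol reaction energy at B3LYP-D3(BJ)/def2-SVP in the gas phase, in electronic energy, between the separate, relaxed molecules of the two sides. Below it stands a -17.1 kcal/mol reaction energy at B3LYP/def2-SVP//B3LYP-D3(BJ)/def2-SVP in the gas phase, in electronic energy, between the separate, relaxed molecules of the two sides. The third entry is a -18.2 kcal/mol reaction energy at B3LYP-D3(BJ)/def2-TZVP//B3LYP-D3(BJ)/def2-SVP in the gas phase, in electronic energy, between the separate, relaxed molecules of the two sides. Then we enter a -32.1 kcal/mol reaction energy at M06-2X/6-311+G(d,p)//B3LYP-D3(BJ)/def2-SVP in the gas phase, in electronic energy, between the separate, relaxed molecules of the two sides. The column ends with a -26.6 kcal/mol reaction energy at ωB97X-D/def2-TZVP//B3LYP-D3(BJ)/def2-SVP in the gas phase, in electronic energy, between the separate, relaxed molecules of the two sides.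

Back to the barriers, and to the distance of each from our starting number, in the order of the first column. For the second line, set against B3LYP-D3(BJ)/def2-SVP, B3LYP/def2-SVP//B3LYP-D3(BJ)/def2-SVP raises the barrier, counted from the separated molecules, by 10.4 kcal/mol; both barriers are in electronic energy in the gas phase. For the third line, set against B3LYP-D3(BJ)/def2-SVP, B3LYP-D3(BJ)/def2-TZVP//B3LYP-D3(BJ)/def2-SVP raises the barrier, counted from the separated molecules, by 7.4 kcal/mol; both barriers are in electronic energy in the gas phase. For the fourth line, set against B3LYP-D3(BJ)/def2-SVP, M06-2X/6-311+G(d,p)//B3LYP-D3(BJ)/def2-SVP raises the barrier, counted from the separated molecules, by 4.9 kcal/mol; both barriers are in electronic energy in the gas phase. For the fifth line, set against B3LYP-D3(BJ)/def2-SVP, ωB97X-D/def2-TZVP//B3LYP-D3(BJ)/def2-SVP raises the barrier, counted from the separated molecules, by 8.9 kcal/mol; both barriers are in electronic energy in the gas phase.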